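What could the forecaster see, and what was hidden? It could see the two drawn structures, the list of bonds that change, and the method to be used. It saw no energy, no length and no bond order. The reactant is `C/[N:5]=[C:7](/C)[C:2](N)=[O:8]`, an open chain in which N5 carries a methyl group and is doubly bonded to C7. C7 bears another methyl group and is joined to C2. C2 holds an amino group and the doubly bonded O8. The product is `C[n:5]1[o:8][c:2](N)[c:7]1C`, a ring of four atoms. To get there, N5-O8 forms. C7-N5 drops to a single bond, C2-C7 rises to a double bond, and C2-O8 drops to a single bond.

The forecaster reasoned that the closure would be strongly uphill. It thought the small ring with its new nitrogen-oxygen link should be a poor exchange for the conjugated chain. In the forecaster's view the amino group on C2 should support the carbonyl group in the open form, and that support would be given up on closing. It argued that oxygen and nitrogen would both be rich in electrons, so their joining was expected to be costly. The forecaster concluded that the barrier should be high. It reasoned that an uphill step should have a transition state like the product, and it expected the ring to be largely closed there with the new bond still stretched beyond its final length.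

What must be known first is how close the two ends stand at the saddle point. That the structure is a true saddle point is vouched for by a single imaginary frequency of 822i cm-1. The optimised geometry, in which the reacting atoms form a ring of four atoms, has N5-O8 measuring 1.87 Å at the transition state. On this distance, the forecast of 1.95 Å for N5-O8 is 0.08 Å longer than the calculated value and counts as a hit. For reference, the closed ring has N5-O8 measuring 1.46 Å at the product end of the path.

A distance alone says nothing about how the electrons are shared, and for that a convention is needed: charges are IAO charges and bond orders are Wiberg bond orders in the IAO basis, at B3LYP-D3(BJ)/def2-SVP. The new link shows an N5-O8 bond order of 0.59 at the transition state, and N5-O8 has made 61% of its change in bond order. What of the three bonds of the old chain? The calculation finds a C7-N5 bond order of 1.17, a C2-C7 bond order of 1.42 and a C2-O8 bond order of 1.21. Do these changes come in separate phases? The computed path answers that along the path the bonds change in one stage. Where do the charges on the two ends go? Nitrogen goes from a charge of -0.24 e on N5 at the reactant end of the path to a charge of -0.07 e on N5 at the transition state. Oxygen goes from a charge of -0.48 e on O8 at the reactant end of the path to a charge of -0.42 e on O8 at the transition state. Regarding the place of the saddle point on the path, the blind forecast that the transition state would be late holds: the saddle point is late.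

There remains the question of height, and an energy needs its terms stated: energies are given in electronic energy at ωB97M-V/def2-TZVP//B3LYP-D3(BJ)/def2-SVP in the gas phase, unless something else is named, and a barrier is counted from the minimum at the reactant end of the path. How do the two ends of the path compare? Between them lies a reaction energy of 65.7 kcal/mol in electronic energy between the minima at the two ends of the path at ωB97M-V/def2-TZVP//B3LYP-D3(BJ)/def2-SVP in the gas phase. How high is the pass itself? Computed for the closure is a barrier of 86.5 kcal/mol in electronic energy above the minimum at the reactant end of the path at ωB97M-V/def2-TZVP//B3LYP-D3(BJ)/def2-SVP in the gas phase. The blind forecast of 40.0 kcal/mol for the barrier in electronic energy above the minimum at the reactant end of the path at ωB97M-V/def2-TZVP//B3LYP-D3(BJ)/def2-SVP in the gas phase lies 46.5 kcal/mol under the calculated value.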